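`N#Cc1ccc([C@@:7]2(c3ccccc3)[CH2:2][C:1](=O)[O:4]2)cc1>>N#Cc1ccc([C:7](c2ccccc2)=[CH2:2])cc1.O=[C:1]=[O:4]`

`O=[C:1]1[CH2:2][C@@:7](c2ccccc2)(c2ccc(Br)cc2)[O:4]1>>O=[C:1]=[O:4].Brc1ccc([C:7](c2ccccc2)=[CH2:2])cc1`

The two reactions drawn here belong to one class: read from left to right, each is a loss of carbon dioxide from a beta-lactone ([2+2] cycloreversion to an alkene).

The single change between the two structures lies in the aryl group on C7: the 4-cyanophenyl member carries a cyano group at the para position of that ring, and the 4-bromophenyl member carries a bromine atom at that position. Each reactant is a beta-lactone, a four-membered ring made up of C1, C2, C7 and O4. C1 is the carbonyl carbon, bonded to the exocyclic oxygen, to the ring oxygen O4 and to C2. C2 is a methylene carbon between C1 and C7. C7 is a quaternary carbon, bonded to C2, to O4 and to two aryl rings: an unsubstituted phenyl group, present in both members, and the ring that varies. In both reactions two bonds of the four-membered ring break, C2-C1 and C7-O4. The other two ring bonds remain: C2-C7 rises to a double bond, and O4-C1 rises to a double bond. The varied aryl group stands directly on C7, an atom that loses a bond. Its cyano group or bromine atom is attached to the ring carbon opposite the one bonded to C7. Each reaction gives two products: carbon dioxide, which contains C1, O4 and the exocyclic oxygen, and an alkene with a terminal methylene, C2, double-bonded to C7, which keeps both aryl rings.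

No structure is optimised anew for the other kind of energy: geometries and harmonic frequencies are those of B3LYP-D3(BJ)/def2-SVP; no lower barrier is named where the two lie within 1.0 kcal/mol; a barrier means, for both members, the height above the reactant at its lowest located minimum; all barriers here come from one level, B3LYP-D3(BJ)/def2-SVP, in the gas phase; the free energies are for 298.15 K, each molecule taken as an ideal gas at 1 atm.

In electronic energy one finds a barrier of 28.5 kcal/mol for the 4-cyanophenyl member and of 27.2 kcal/mol for the 4-bromophenyl member; the 4-bromophenyl member's is the lower by 1.3 kcal/mol.

The 4-cyanophenyl member's barrier stands at 26.4 kcal/mol and the 4-bromophenyl member's at 25.3 kcal/mol in free energy, a gap of 1.1 kcal/mol with the 4-bromophenyl member as the lower.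

Between electronic energy and free energy the two barriers move by -2.1 kcal/mol (the 4-cyanophenyl member) and -1.9 kcal/mol (the 4-bromophenyl member); the gap between the two, counted as the 4-bromophenyl member's barrier less the 4-cyanophenyl member's, changes from -1.3 kcal/mol to -1.1 kcal/mol, by 0.2 kcal/mol.

Among 196 counted pairs that 106 reactions of the class form, a gap moves by 0.3 kcal/mol in the median where a barrier moves by 3.1 kcal/mol (sizes alone), and by 0.7 kcal/mol or less in eight pairs of ten; the order that is called in electronic energy, in 151 pairs, stands in free energy in 142, is turned round in none and is too close to call in 9; this pair is among those counted.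

For a further pair of this class, carry the gap over from electronic energy to free energy unchanged and allow 0.7 kcal/mol, which covers eight cases of ten; a single barrier is another matter: its median move, 3.1 kcal/mol, is at least twice the gap's, 0.3 kcal/mol; these numbers leave aside how near the harmonic treatment comes to the truth.

This pair's gap moves by 0.2 kcal/mol, within the 0.7 kcal/mol that eight of ten keep; the order of the two holds, with the 4-bromophenyl member the lower in electronic energy as in free energy.

How often such an estimate holds was counted on some computed cases of the class; for further cases it may hold less often.

Outside that comparison, on the same geometries, the more reliable ωB97M-V/def2-TZVP gives electronic barriers of 36.1 kcal/mol for the 4-cyanophenyl member and 34.8 kcal/mol for the 4-bromophenyl member.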